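`FC(F)(F)O[C:9](COC/[CH:3]=[CH:5]/[CH:8]=[CH2:7])=[CH2:4]`

Start with what sits on the reacting carbons. C9 carries the trifluoromethoxy group and, on the same carbon, a chain of methylene, oxygen and methylene. That chain ends on C3, which otherwise bears only hydrogen. C9 is double-bonded to C4, a bare methylene end. C3 opens a run of four carbons, C3, C5, C8 and C7, with two double bonds, and C7 is a methylene end as well.

As drawn, the step is `FC(F)(F)O[C:9](COC/[CH:3]=[CH:5]/[CH:8]=[CH2:7])=[CH2:4]>>FC(F)(F)O[C@:9]12COC[C@@H:3]1[CH:5]=[CH:8][CH2:7][CH2:4]2`. The step drawn here, read from left to right, is an intramolecular Diels-Alder reaction.

Two bonds form, C7-C4 and C3-C9. C5-C3, C7-C8 and C4-C9 each drop to a single bond, and C8-C5 rises to a double bond. The product has an all-carbon six-membered ring fused to a five-membered ring that holds the oxygen. C9, still bearing its trifluoromethoxy group, is one carbon of the ring fusion, and C3 is the other. At the saddle point that fusion is trans.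

How high is the barrier of this step? What happens to the number from one kind of energy to the next? And from which point is it counted?

For the energies, here the level is ωB97M-V/def2-TZVP//B3LYP-D3(BJ)/def2-SVP in the gas phase, energies are told in electronic energy and a barrier is measured from the reactant at its lowest located minimum, save where something else is named. On that footing the calculation finds a barrier of 27.7 kcal/mol at ωB97M-V/def2-TZVP//B3LYP-D3(BJ)/def2-SVP in the gas phase, in electronic energy, above the reactant at its lowest located minimum.

Zero-point energy is the vibrational energy that a molecule keeps even in its lowest vibrational state. With that term included, the step has a barrier of 28.4 kcal/mol at ωB97M-V/def2-TZVP//B3LYP-D3(BJ)/def2-SVP in the gas phase, in electronic energy with zero-point energy, above the reactant at its lowest located minimum. Enthalpy brings a barrier of 27.1 kcal/mol at ωB97M-V/def2-TZVP//B3LYP-D3(BJ)/def2-SVP in the gas phase, in enthalpy, above the reactant at its lowest located minimum. Free energy comes next, with a barrier of 31.6 kcal/mol at ωB97M-V/def2-TZVP//B3LYP-D3(BJ)/def2-SVP in the gas phase, in free energy (harmonic, 1 atm), above the reactant at its lowest located minimum. The treatment of the low modes is the next choice, and it gives a barrier of 30.5 kcal/mol at ωB97M-V/def2-TZVP//B3LYP-D3(BJ)/def2-SVP in the gas phase, in free energy (low modes after Grimme, 1 atm), above the reactant at its lowest located minimum.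

What of the standard state? The harmonic treatment has a barrier of 31.6 kcal/mol at ωB97M-V/def2-TZVP//B3LYP-D3(BJ)/def2-SVP in the gas phase, in free energy (harmonic, 1 M), above the reactant at its lowest located minimum. The low-mode treatment has a barrier of 30.5 kcal/mol at ωB97M-V/def2-TZVP//B3LYP-D3(BJ)/def2-SVP in the gas phase, in free energy (low modes after Grimme, 1 M), above the reactant at its lowest located minimum.

Now the starting point of the count. The path from the saddle point runs down to a minimum of its own at the reactant end, and from there the calculation has a barrier of 24.6 kcal/mol at ωB97M-V/def2-TZVP//B3LYP-D3(BJ)/def2-SVP in the gas phase, in electronic energy, above the minimum at the reactant end of the path.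

Where does the step lead? The step shows a -35.4 kcal/mol reaction energy at B3LYP-D3(BJ)/def2-SVP in the gas phase, in electronic energy, between the minima at the two ends of the path. The step has a -38.6 kcal/mol reaction energy at ωB97M-V/def2-TZVP//B3LYP-D3(BJ)/def2-SVP in the gas phase, in electronic energy, between the minima at the two ends of the path.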